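Start at the reactant end, with every bond still as drawn. The molecule is `[H]/[N:6]=[N:2]\[C:1](=C)[CH2:8]C`. C1 is a vinylic carbon that carries three things: a terminal methylene group through a double bond, the nitrogen N2 of a diazene unit, and the ethyl group through its methylene carbon C8. N2 is doubly bonded to N6, and N6 bears the only hydrogen on nitrogen.

The product is `[H]/[N:6]=[N+:2](\[C-:1]=C)[CH2:8]C`. Here the ethyl group sits on N2, which now has a formal positive charge, and C1 is left with a formal negative charge and only two neighbours. So the ethyl group moves from a carbon to the nitrogen next door. Reading the two drawings against each other, C8-C1 breaks and C8-N2 forms. C1, N2 and C8 are the three atoms involved, and at the transition state they make up a ring of three atoms.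

That leaves several things open. How high does the energy go while an ethyl group shifts across like this? Where on the way does the top lie? Does the ethyl carbon let go of C1 and take hold of N2 in one motion, or does one of these events run ahead of the other?

Two conventions are needed to follow the path: energies are given in electronic energy at B3LYP-D3(BJ)/def2-SVP in the gas phase, unless something else is named, and a barrier is counted from the minimum at the reactant end of the path, and bond orders are Wiberg bond orders in the IAO basis.

The thing to watch is C8 and its two distances, one to the carbon it is leaving and one to the nitrogen it is heading for. 25% into the stretch of the path in which the bonds change, the electronic energy at B3LYP-D3(BJ)/def2-SVP in the gas phase stands at 56.8 kcal/mol above the minimum at the reactant end of the path; C8-N2 is 2.19 Å long (bond order 0.07), C8-C1 is 1.94 Å long (0.76).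

Next comes the question of the top of the path. In the calculation, the transition state lies at 57% of the stretch of the path in which the bonds change. The shift comes out with an 80.1 kcal/mol barrier in electronic energy above the minimum at the reactant end of the path at B3LYP-D3(BJ)/def2-SVP in the gas phase. A single-point energy on the same geometries yields an 87.3 kcal/mol barrier in electronic energy above the minimum at the reactant end of the path at ωB97M-V/def2-TZVP//B3LYP-D3(BJ)/def2-SVP in the gas phase.

What about the sequence of the two events at C8? As the computed bond orders have it, along the path C8-C1 changes before C8-N2.

What remains is the product end. The points of interest there are how close C8 has come to N2, what is left between C8 and C1, and where the energy stands once the ethyl group has crossed over. 98% into the stretch of the path in which the bonds change, the electronic energy at B3LYP-D3(BJ)/def2-SVP in the gas phase stands at 51.1 kcal/mol above the minimum at the reactant end of the path; C8-N2 is 1.65 Å long (bond order 0.83), C8-C1 is 2.31 Å long (0.02).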